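In the reactant `C[C:5](C)([NH2:4])[C@H:6](N)[C:1]#N` the two central carbons are both substituted with nitrogen. C5 is quaternary: it bears two methyl groups and the amino nitrogen N4. Its neighbour C6 carries one hydrogen, a second amino group that takes no part in the bond changes, and the cyano carbon C1. The amino group on C5 and the cyano group on C6 are thus placed on adjacent carbons, and the products show what becomes of them. In `N#[C:1][NH2:4]` the nitrogen N4 is attached to C1, and in `C[C:5](C)=[CH:6]N` the two carbons that held these groups are joined by a double bond, with the spectator amino group still on C6.

Reading the whole change, `C[C:5](C)([NH2:4])[C@H:6](N)[C:1]#N>>C[C:5](C)=[CH:6]N.N#[C:1][NH2:4]`, bond by bond gives a short list. N4-C1 forms. C6-C1 breaks, and C5-N4 breaks. C5-C6 rises to a double bond. The atoms involved are C1, N4, C5 and C6, and at the saddle point these reacting atoms form a ring of four atoms. The molecule is cut into two fragments in a single step, an amino group and a cyano group leaving as one molecule.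

The saddle point and the minima on both sides of it were optimised at B3LYP-D3(BJ)/def2-SVP in the gas phase; every other level enters as a single point on those structures. Two questions are then open. How high is the barrier of this four-atom exchange at the level of the geometries? And how far apart do the other levels place it?

A convention is needed before any energy is quoted: barriers are counted from the minimum at the reactant end of the path; unless something else is named they are given in electronic energy, in the gas phase, at B3LYP-D3(BJ)/def2-SVP. For this saddle point, the barrier in electronic energy above the minimum at the reactant end of the path in the gas phase, always with the saddle point and the minima on both sides as optimised at B3LYP-D3(BJ)/def2-SVP, comes to 67.7 kcal/mol at B3LYP-D3(BJ)/def2-SVP, 67.5 kcal/mol at B3LYP/def2-SVP, 77.4 kcal/mol at M06-2X/def2-TZVP and 75.8 kcal/mol at ωB97M-V/def2-TZVP.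

The reaction energies form a separate series. At the level of the geometries the fragmentation has a reaction energy of 10.0 kcal/mol in electronic energy between the minima at the two ends of the path at B3LYP-D3(BJ)/def2-SVP in the gas phase. The variant that leaves out the dispersion term yields a reaction energy of 8.2 kcal/mol in electronic energy between the minima at the two ends of the path at B3LYP/def2-SVP//B3LYP-D3(BJ)/def2-SVP in the gas phase. The next single point returns a reaction energy of 14.4 kcal/mol in electronic energy between the minima at the two ends of the path at M06-2X/def2-TZVP//B3LYP-D3(BJ)/def2-SVP in the gas phase. The remaining one has a reaction energy of 15.8 kcal/mol in electronic energy between the minima at the two ends of the path at ωB97M-V/def2-TZVP//B3LYP-D3(BJ)/def2-SVP in the gas phase.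

The shifts of the barrier against the geometries' own level can now be taken in the same order. To begin, going from B3LYP-D3(BJ)/def2-SVP to B3LYP/def2-SVP//B3LYP-D3(BJ)/def2-SVP, in electronic energy in the gas phase, moves the barrier, counted from the minimum at the reactant end of the path, by 0.2 kcal/mol, which counts as about the same. Next, going from B3LYP-D3(BJ)/def2-SVP to M06-2X/def2-TZVP//B3LYP-D3(BJ)/def2-SVP, in electronic energy in the gas phase, raises the barrier, counted from the minimum at the reactant end of the path, by 9.7 kcal/mol. Finally, going from B3LYP-D3(BJ)/def2-SVP to ωB97M-V/def2-TZVP//B3LYP-D3(BJ)/def2-SVP, in electronic energy in the gas phase, raises the barrier, counted from the minimum at the reactant end of the path, by 8.1 kcal/mol.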